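`COC(=O)[C:2]1=[C:4](N(C)C(C)=O)[N:3](C)[C:9](=[O:8])[C:5]1=[O:6]`

Begin with what sits on the atoms that matter. The reactant is a five-membered ring of C2, C4, N3, C9 and C5. C2 carries the ester group and is doubly bonded to C4. C4 carries a nitrogen substituent that bears a methyl and an acetyl group. N3 carries a methyl group. C9 and C5 are neighbouring carbonyl carbons, with O8 on C9 and O6 on C5, and C9 stands between N3 and C5.

The step as drawn is `COC(=O)[C:2]1=[C:4](N(C)C(C)=O)[N:3](C)[C:9](=[O:8])[C:5]1=[O:6]>>COC(=O)[C:2](/[C:4](N(C)C(C)=O)=[N:3]/C)=[C:5]=[O:6].[C-:9]#[O+:8]`.

As drawn, from left to right, this step is a loss of carbon monoxide from a pyrrole-2,3-dione to an imidoylketene.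

What can be read from the two sides? C9 leaves the ring with O8, so N3-C9 and C9-C5 both break: two bonds, both at the same carbon. N3-C4 rises to a double bond, C5-C2 rises to a double bond, C9-O8 rises to a triple bond, and C2-C4 drops to a single bond.

A drawing tells which bonds change and nothing about what the change costs. So what has to be known? How high is the saddle point between these two sides? How far does that number differ from one level of theory to another? And what about the energy of the products against the reactant?

The saddle point and the minima on both sides were optimised at B3LYP-D3(BJ)/def2-SVP, in gas phase; the other levels are single points on those structures. For what comes next, the level is B3LYP-D3(BJ)/def2-SVP in the gas phase and the energies are given in electronic energy, unless something else is named; a barrier is counted from the reactant at its lowest located minimum.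

How much does the choice of level matter for this one barrier? Take the basis set alone first. With the basis set exchanged, going from B3LYP-D3(BJ)/def2-SVP to B3LYP-D3(BJ)/6-31G(d)//B3LYP-D3(BJ)/def2-SVP, in electronic energy in the gas phase, lowers the barrier, counted from the reactant at its lowest located minimum, by 2.6 kcal/mol. With functional and basis set both exchanged, going from B3LYP-D3(BJ)/def2-SVP to M06-2X/6-311+G(d,p)//B3LYP-D3(BJ)/def2-SVP, in electronic energy in the gas phase, lowers the barrier, counted from the reactant at its lowest located minimum, by 3.0 kcal/mol.

Those are the differences; what are the barriers themselves? With the saddle point and the minima on both sides kept as optimised at B3LYP-D3(BJ)/def2-SVP, the barrier in electronic energy above the reactant at its lowest located minimum in the gas phase comes to 44.1 kcal/mol at B3LYP-D3(BJ)/def2-SVP, 41.5 kcal/mol at B3LYP-D3(BJ)/6-31G(d) and 41.1 kcal/mol at M06-2X/6-311+G(d,p).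

The remaining question concerns the two sides as separate molecules, with carbon monoxide counted among the products.

The level of the geometries gives a reaction energy of 37.0 kcal/mol in electronic energy between the separate, relaxed molecules of the two sides at B3LYP-D3(BJ)/def2-SVP in the gas phase. The single point with the exchanged basis set comes to a reaction energy of 35.0 kcal/mol in electronic energy between the separate, relaxed molecules of the two sides at B3LYP-D3(BJ)/6-31G(d)//B3LYP-D3(BJ)/def2-SVP in the gas phase. The third level has a reaction energy of 27.6 kcal/mol in electronic energy between the separate, relaxed molecules of the two sides at M06-2X/6-311+G(d,p)//B3LYP-D3(BJ)/def2-SVP in the gas phase.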